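Shown the reaction `C(O)[C@H]1S[C@@H](n2c([C:6]#[CH:4])c(nc2)C(N)=O)[C@@H]([C@@H]1O)O.c1(F)ccc(C[N:2]=[N+:3]=[N-:8])cc1>>[n:3]1[n:2]([cH:4][c:6](-c2n([C@H]3[C@H](O)[C@@H]([C@H](S3)CO)O)cnc2C(N)=O)[n:8]1)Cc1ccc(F)cc1`, the forecaster thought of bending before anything else. In kind, the step is a cycloaddition of an azide to a terminal alkyne that gives the 1,4-triazole. In the substrate C6 is the alkyne carbon bonded to the imidazole ring, and C4 is the terminal alkyne carbon with its hydrogen. The ring atom bearing the alkyne has two ring neighbours: one carries the carboxamide group, and the other is the nitrogen that carries the sulfur-containing sugar ring. In the fluorobenzyl azide N2 carries the benzyl carbon, N8 is the terminal nitrogen, and N3 stands between them. Two bonds form: C4-N2 and C6-N8.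

The forecaster reasoned that much of the barrier would come from bending the azide and the alkyne away from linearity. It judged that the strong exothermicity of forming the triazole would do little to remove that cost. It expected the benzyl group and the distant fluorine to have little electronic effect. The forecaster thought the imidazole ring with its carboxamide group would make the alkyne somewhat electron-poor and offer some conjugation. It reasoned that this should lower the barrier slightly compared with a simple alkyl alkyne. The forecaster expected dispersion between the partners to help in the gas phase. It expected the carboxamide group and the sugar near C6 to offset these gains only partly. The forecaster judged these effects together and guessed one figure for the barrier.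

For the forming bonds, the forecaster expected N8 to reach in more readily because a terminal nitrogen should be unhindered. It reasoned that N2 would be less advanced because its lone pair and substituent would have to reorganise. It concluded that C6-N8 should be the shorter bond at the saddle point and C4-N2 the longer one.

The source of both geometries and energies is OrbMol v2, which is a neural network potential. The potential approximates ωB97M-V/def2-TZVPD. A small network trained on similar steps at the potential's target DFT level corrected both geometries and energies. Energies are gas-phase electronic energy, counted from the separated molecules. The overall step comes with an energy change of -80.7 kcal/mol, between the isolated, relaxed molecules of the two sides. To reach the transition state, the reactants face a barrier that comes to 15.0 kcal/mol. The blind forecast of 19.0 kcal/mol for the barrier lay 4.0 kcal/mol too high. The path started from a single initial conformer.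

Next come the bonds themselves. Bond orders (Wiberg) and charges are from GFN2-xTB. The transition state shows C4-N2 with a bond order of 0.25 in the transition structure and C6-N8 with a bond order of 0.20. Within the alkyne and azide units, the saddle point has C4-C6 with a bond order of 2.54, N2-N3 with a bond order of 1.48 and N3-N8 with a bond order of 2.13. The triazole of the product has C4-N2 of length 1.34 Å at the product end and C6-N8 at 1.36 Å in the path's last minimum.

Turning to the distances in the saddle-point structure, the bond at the terminal alkyne carbon appears as C4-N2 at 2.11 Å in the transition state. The guess of 2.17 Å for C4-N2 lay 0.06 Å too long. The bond at the ring-bearing alkyne carbon appears as C6-N8 at 2.29 Å in the transition state. The guess of 2.05 Å for C6-N8 was 0.24 Å too short.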